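In `C[C:8]#[N+:3][CH2-:1].CN(C)[CH:7]=[CH2:5]>>CN(C)[C@@H:7]1[C:8](C)=[N:3][CH2:1][CH2:5]1`, a methyl group sits on C8 of the ylide and a dimethylamino group on C7 of the alkene, while C1 and C5 each carry two hydrogens. As drawn, from left to right, this step is a 1,3-dipolar cycloaddition of a nitrile ylide to an alkene. In the nitrile ylide `[CH2-:1][N+:3]#[C:8]C`, C8 is triple-bonded to N3, which carries the formal positive charge, and N3 is bonded to C1, which carries the formal negative charge. The alkene `[CH2:5]=[CH:7]N(C)C` has its double bond between C7, which also bears one hydrogen, and the terminal carbon C5. The product `C[C:8]1=[N:3][CH2:1][CH2:5][C@@H:7]1N(C)C` is a neutral molecule with one ring of five atoms, four carbons and one nitrogen. No pair of atoms bonded on the left stands unbonded on the right. Two bonds are new on the product side: C8-C7 forms between the methyl-bearing carbon and the amine-bearing carbon, and C1-C5 forms between the two methylene ends. C7-C5 drops to a single bond, and the triple bond of the ylide is drawn as a double bond in the product. In the product, C7 is a stereocentre, drawn as one configuration. The comparison is of electronic energies in the gas phase; both levels are run on one set of geometries, from B3LYP-D3(BJ)/def2-SVP; each reaction energy is taken between the separate, relaxed molecules of the two sides. For this step the calculation gives a reaction energy of -57.2 kcal/mol at B3LYP/def2-SVP and of -65.1 kcal/mol at B3LYP-D3(BJ)/def2-SVP; that is a shift of -7.9 kcal/mol. Among the 262 steps counted for this class, the median shift is -7.4 kcal/mol, with eight of ten between -9.0 kcal/mol and -6.1 kcal/mol; this step, one of those counted, lies inside that span. With a further step of this class in hand, take 7.4 kcal/mol off its reaction energy at B3LYP/def2-SVP to estimate the one at B3LYP-D3(BJ)/def2-SVP, with a margin of 1.6 kcal/mol (how far the span above reaches from its median); it is the shift's spread that the margin measures: how near either level comes to the true value is another matter. On this step: -57.2 kcal/mol less 7.4 kcal/mol gives -64.6 kcal/mol, against -65.1 kcal/mol at B3LYP-D3(BJ)/def2-SVP, 0.5 kcal/mol away, inside the margin. With the geometries unchanged, a better level, ωB97M-V/def2-TZVP, gives this step a reaction energy of -72.7 kcal/mol.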